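Student: How close can someone come to the barrier and the transition-state geometry of this cycloaddition from the drawings alone?

Let us begin with what the forecaster could see. It had the two drawn molecules, the product, the list of bonds that change, and the name of the method. It saw no energy, no length and no bond order from the calculation.

The reaction is `FC(F)(F)[C:9]#[N+:3][O-:6].COC(=O)[C:1](Br)=[CH2:5]>>COC(=O)[C@:1]1(Br)[C:9](C(F)(F)F)=[N:3][O:6][CH2:5]1`. To name the molecules, partner A is `[O-:6][N+:3]#[C:9]C(F)(F)F`, which bears N3, O6 and C9, and partner B is `[CH2:5]=[C:1](Br)C(=O)OC`, which bears C1 and C5. C9 carries the trifluoromethyl group. C1 carries the bromine and the ester group, and C5 is a methylene end. In the product a ring of five atoms has closed, made of C1, C9, N3, O6 and C5. C9-C1 forms and O6-C5 forms.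

Now the reasoning toward the guesses. The forecaster reasoned that the trifluoromethyl group pulls electrons out of one partner, and that the ester group and the bromine do the same to the other. It reasoned that two electron-poor partners would give only a moderate orbital match, so the barrier should lie in the middle range for additions of this kind. For the geometry, the forecaster argued that the dipole carbon has the larger orbital coefficient, which should let the carbon-carbon bond run ahead of the carbon-oxygen bond. The forecaster thought that the two substituents on C1 would push C9 back somewhat, while the methylene end would be open to approach. It therefore expected the carbon-carbon distance to be a little shorter than the carbon-oxygen distance. The forecaster judged that both distances would still be beyond their bonded values while the ring would already be taking shape, so it expected a central transition state.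

Then comes the calculation, and geometry is the place to start. The reacting atoms form a ring of five atoms at the saddle point, which has a single imaginary frequency of 437i cm-1. The optimised structure has C9-C1 at 2.24 Å at the transition state. On this carbon-carbon distance, the forecast of 2.25 Å for C9-C1 is 0.01 Å longer than the calculated value and counts as a hit. The second new bond appears as O6-C5 at 2.20 Å. The forecast of 2.35 Å for O6-C5 is 0.15 Å longer than the calculated value and counts as a hit.

How far have the bonds come at that point? A convention is needed here: bond orders are Wiberg bond orders in the IAO basis and charges are IAO charges, at B3LYP-D3(BJ)/def2-SVP. In these terms, C9-C1 stands at 28% of its change in bond order at the transition state, and O6-C5 stands at 30% of its change in bond order. As to where the saddle point lies on the path, the blind forecast that the transition state would be central does not hold: the saddle point is early.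

The energy remains, and it too needs its convention: the level is ωB97M-V/def2-TZVP//B3LYP-D3(BJ)/def2-SVP in the gas phase and the energies are given in electronic energy, unless something else is named; a barrier is counted from the complex of the two partners. The product side is reached with a -46.1 kcal/mol reaction energy in electronic energy between the minima at the two ends of the path at ωB97M-V/def2-TZVP//B3LYP-D3(BJ)/def2-SVP in the gas phase. Splitting the saddle point into its two molecules, the calculation finds that the electronic distortion energy of partner B at B3LYP-D3(BJ)/def2-SVP in the gas phase, 5.6 kcal/mol, is smaller than that of partner A, 19.7 kcal/mol. The climb itself comes out as a 17.4 kcal/mol barrier in electronic energy above the complex of the two partners at ωB97M-V/def2-TZVP//B3LYP-D3(BJ)/def2-SVP in the gas phase. For that height, the blind forecast of 13.0 kcal/mol for the barrier in electronic energy above the complex of the two partners at ωB97M-V/def2-TZVP//B3LYP-D3(BJ)/def2-SVP in the gas phase lies 4.4 kcal/mol under the calculated value.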